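`O=[S:3]1CCC1.Clc1ccc([C:1](=[O:2])[O:7][OH:8])cc1`

The sulfoxide is a four-membered ring of one sulfur and three carbons. Its sulfur, S3, carries one oxygen and two ring carbons. In the peracid, C1 bears the carbonyl oxygen O2 and the oxygen O7. O7 is joined to O8, and O8 carries H8. C1 also stands on a benzene ring with a chlorine at the opposite position. The step is drawn as `O=[S:3]1CCC1.Clc1ccc([C:1](=[O:2])[O:7][OH:8])cc1>>O=[S:3]1(=[O:8])CCC1.Clc1ccc([C:1]([OH:2])=[O:7])cc1`. On this drawing the S3-O8 bond forms and the H8-O2 bond forms, while O8-H8 and O8-O7 break. C1-O2 drops to a single bond, and O7-C1 rises to a double bond. The step drawn here, read from left to right, is an oxidation of a sulfoxide to a sulfone by a peracid.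

From these structures one would expect a single concerted motion, with S3 attacking O8 along the axis of the O8-O7 bond and with H8 moving over to O2. The forecaster reasoned that this proton shift would keep charge separation small and would lower the barrier. The forecaster judged that the oxygen already on S3 would make the sulfur a weaker nucleophile than the parent sulfide. It expected the barrier to be higher than for a sulfide. It reasoned that the chlorine would make the peracid slightly more electrophilic and would trim the barrier a little. The forecaster reasoned that a weak oxygen-oxygen bond would be traded for a strong sulfur-oxygen bond, and that the reaction should be strongly exothermic.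

Energies are given in electronic energy at ωB97M-V/def2-TZVP//B3LYP-D3(BJ)/def2-SVP in the gas phase, unless something else is named, and a barrier is counted from the separated molecules. The calculation finds a 17.1 kcal/mol barrier in electronic energy above the separated molecules at ωB97M-V/def2-TZVP//B3LYP-D3(BJ)/def2-SVP in the gas phase. The blind forecast of 16.0 kcal/mol for the barrier in electronic energy above the separated molecules at ωB97M-V/def2-TZVP//B3LYP-D3(BJ)/def2-SVP in the gas phase was 1.1 kcal/mol too low, which counts as a hit.

The separated molecules are one possible zero, and the complex of the two partners is another. The second zero gives a 21.9 kcal/mol barrier in electronic energy above the complex of the two partners at ωB97M-V/def2-TZVP//B3LYP-D3(BJ)/def2-SVP in the gas phase. Counted from the complex of the two partners the barrier in electronic energy at B3LYP-D3(BJ)/def2-SVP in the gas phase is 8.1 kcal/mol higher than counted from the separated molecules. Keep basis-set superposition in mind: with a double-zeta basis, partners that sit close use each other's basis functions, so the complex and the saddle point both come out a few kcal/mol too low relative to the separated molecules.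

The geometries can stay as they are while the method changes. With the saddle point and the minima on both sides kept as optimised at B3LYP-D3(BJ)/def2-SVP, the barrier in electronic energy above the separated molecules in the gas phase comes to 5.2 kcal/mol at B3LYP-D3(BJ)/def2-SVP, 19.0 kcal/mol at M06-2X/6-31G(d), 15.4 kcal/mol at ωB97X-D/6-311+G(d,p), 15.6 kcal/mol at ωB97X-D/def2-SVP and 17.1 kcal/mol at ωB97M-V/def2-TZVP. Each method can also be set against the method of the geometries. Here, going from B3LYP-D3(BJ)/def2-SVP to M06-2X/6-31G(d)//B3LYP-D3(BJ)/def2-SVP, in electronic energy in the gas phase, raises the barrier, counted from the separated molecules, by 13.8 kcal/mol, and going from B3LYP-D3(BJ)/def2-SVP to ωB97X-D/6-311+G(d,p)//B3LYP-D3(BJ)/def2-SVP, in electronic energy in the gas phase, raises the barrier, counted from the separated molecules, by 10.2 kcal/mol. Likewise, going from B3LYP-D3(BJ)/def2-SVP to ωB97X-D/def2-SVP//B3LYP-D3(BJ)/def2-SVP, in electronic energy in the gas phase, raises the barrier, counted from the separated molecules, by 10.4 kcal/mol.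

The continuum media come last. For acetonitrile, going from the gas phase to a conductor-like polarizable continuum model of acetonitrile at B3LYP-D3(BJ)/def2-SVP, in electronic energy, moves the barrier, counted from the separated molecules, by 0.7 kcal/mol, which counts as about the same, and going from the gas phase to the SMD (solvation model based on density) continuum model of acetonitrile at B3LYP-D3(BJ)/def2-SVP, in electronic energy, raises the barrier, counted from the separated molecules, by 1.5 kcal/mol. For toluene, going from the gas phase to a conductor-like polarizable continuum model of toluene at B3LYP-D3(BJ)/def2-SVP, in electronic energy, moves the barrier, counted from the separated molecules, by 0.4 kcal/mol, which counts as about the same, and going from the gas phase to the SMD (solvation model based on density) continuum model of toluene at B3LYP-D3(BJ)/def2-SVP, in electronic energy, raises the barrier, counted from the separated molecules, by 1.2 kcal/mol.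

Beyond the saddle point the path leads to the sulfone and the acid. The step shows a -78.6 kcal/mol reaction energy in electronic energy between the minima at the two ends of the path at ωB97M-V/def2-TZVP//B3LYP-D3(BJ)/def2-SVP in the gas phase. The path has a -63.0 kcal/mol reaction energy in electronic energy between the minima at the two ends of the path at B3LYP-D3(BJ)/def2-SVP in the gas phase. The two sides show a -69.8 kcal/mol reaction energy in electronic energy between the separate, relaxed molecules of the two sides at ωB97M-V/def2-TZVP//B3LYP-D3(BJ)/def2-SVP in the gas phase. The blind forecast of -70.0 kcal/mol for the reaction energy in electronic energy between the separate, relaxed molecules of the two sides at ωB97M-V/def2-TZVP//B3LYP-D3(BJ)/def2-SVP in the gas phase was 0.2 kcal/mol too low, which counts as a hit.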